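`Clc1ccccc1[C:2]#[N+:5][O-:3].C1CC1[C:4]#[CH:8]`

The structures as drawn name the atoms that take part. In the first molecule the atoms C2, N5 and O3 stand in a row: C2 carries a phenyl ring with a chlorine on its ortho carbon, N5 has a formal positive charge and O3 a formal negative charge. In the second molecule C4 and C8 are the two ends of a carbon-carbon triple bond: C4 carries a cyclopropyl ring and C8 a hydrogen. The reaction reads `Clc1ccccc1[C:2]#[N+:5][O-:3].C1CC1[C:4]#[CH:8]>>Clc1ccccc1-[c:2]1[n:5][o:3][cH:8][c:4]1C1CC1`. The new bonds C2-C4 and O3-C8 form, and both partners end up in one ring of five atoms, with the chlorophenyl group on C2 and the cyclopropyl group on C4. The step drawn here, read from left to right, is a 1,3-dipolar cycloaddition of a nitrile oxide to an alkyne.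

The drawing gives the atoms of the step and leaves its height open. How high is the barrier of this step? And when one saddle point can be quoted in several kinds of energy, how far apart do those numbers lie, and at which term does the gap open?

The starting point is the bare electronic energy of the saddle point and of the separated molecules, and energies are given in electronic energy at ωB97M-V/def2-TZVP//B3LYP-D3(BJ)/def2-SVP in the gas phase and a barrier is counted from the separated molecules, unless something else is named. On this basis the calculation gives a barrier of 15.3 kcal/mol at ωB97M-V/def2-TZVP//B3LYP-D3(BJ)/def2-SVP in the gas phase, in electronic energy, above the separated molecules.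

Each further term is placed on this same saddle point. Zero-point energy is the vibrational energy that a molecule keeps even in its lowest vibrational state. With this term included, the step has a barrier of 15.9 kcal/mol at ωB97M-V/def2-TZVP//B3LYP-D3(BJ)/def2-SVP in the gas phase, in electronic energy with zero-point energy, above the separated molecules. For the method of the geometries, going from electronic energy to electronic energy with zero-point energy at B3LYP-D3(BJ)/def2-SVP in the gas phase moves the barrier, counted from the separated molecules, by 0.6 kcal/mol: the two values count as about the same.

Enthalpy is the next kind of energy. Here the step shows a barrier of 15.6 kcal/mol at ωB97M-V/def2-TZVP//B3LYP-D3(BJ)/def2-SVP in the gas phase, in enthalpy, above the separated molecules. Again for the method of the geometries, going from electronic energy to enthalpy at B3LYP-D3(BJ)/def2-SVP in the gas phase moves the barrier, counted from the separated molecules, by 0.3 kcal/mol: the two values count as about the same.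

What happens at the step to free energy? The harmonic treatment yields a barrier of 28.5 kcal/mol at ωB97M-V/def2-TZVP//B3LYP-D3(BJ)/def2-SVP in the gas phase, in free energy (harmonic, 1 atm), above the separated molecules. Seen with the method of the geometries alone, going from electronic energy to free energy (harmonic, 1 atm) at B3LYP-D3(BJ)/def2-SVP in the gas phase raises the barrier, counted from the separated molecules, by 13.2 kcal/mol.

The low modes come next. Their treatment after Grimme yields a barrier of 29.5 kcal/mol at ωB97M-V/def2-TZVP//B3LYP-D3(BJ)/def2-SVP in the gas phase, in free energy (low modes after Grimme, 1 atm), above the separated molecules.

The standard state remains as the final choice. With the Grimme treatment in place, the step has a barrier of 27.6 kcal/mol at ωB97M-V/def2-TZVP//B3LYP-D3(BJ)/def2-SVP in the gas phase, in free energy (low modes after Grimme, 1 M), above the separated molecules. The harmonic counterpart is a barrier of 26.6 kcal/mol at ωB97M-V/def2-TZVP//B3LYP-D3(BJ)/def2-SVP in the gas phase, in free energy (harmonic, 1 M), above the separated molecules.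

Where does the step lead? The step has a -76.7 kcal/mol reaction energy at ωB97M-V/def2-TZVP//B3LYP-D3(BJ)/def2-SVP in the gas phase, in electronic energy, between the minima at the two ends of the path. The geometry method gives a -70.5 kcal/mol reaction energy at B3LYP-D3(BJ)/def2-SVP in the gas phase, in electronic energy, between the minima at the two ends of the path.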